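`C[C@@H:5](c1ccoc1)[OH:6].C/[CH:7]=[N:4]/C`

Bonds to H6 and to H5 have to be made and broken in `C[C@@H:5](c1ccoc1)[OH:6].C/[CH:7]=[N:4]/C>>C[C:5](c1ccoc1)=[O:6].C[CH2:7][NH:4]C`.

The step drawn here, read from left to right, is an uncatalysed transfer of two hydrogens from an alcohol to an imine.

Which bonds are lost, and which stand in their place? H5-C5 and O6-H6 break, both of them in the alcohol. H5-C7 and H6-N4 form, both of them on the imine. H5 is bonded to carbon on both sides of the arrow, while H6 is bonded to oxygen on the left and to nitrogen on the right.

What does the alcohol bring to the reacting atoms? In `C[C@H:5]([OH:6])c1ccoc1`, C5 carries four different substituents: a methyl group, a furan ring, O6 with its H6, and H5. This makes C5 a stereocentre as drawn. The furan is a five-membered ring of four carbons and one oxygen, joined to C5 through a ring carbon that is one atom removed from the ring oxygen. No bond of that ring stands among those that change.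

What does the imine bring? In `C/[CH:7]=[N:4]/C`, C7 and N4 share a double bond. C7 carries a methyl group and one hydrogen, and N4 carries a methyl group. As drawn, these two methyl groups stand on opposite sides of the double bond. Neither reactant bears a formal charge.

What is new on the right of the arrow? C5-O6 rises to a double bond, and C7-N4 drops to a single bond. The first product, `C[C:5](=[O:6])c1ccoc1`, is a ketone: C5 now bears three substituents and is no longer a stereocentre. The second product, `C[CH2:7][NH:4]C`, is a secondary amine: C7 now bears the former H5 as its second hydrogen, and N4 bears the former H6.

Counted from the separated molecules; in this class two molecules meet at the saddle point; all at B3LYP-D3(BJ)/def2-SVP, geometries and harmonic frequencies too, as ideal gases at 298.15 K and 1 atm each. From electronic to Gibbs free energy a barrier adds three changes: zero-point energy, thermal enthalpy, and entropy times minus the temperature. 16.4 kcal/mol in electronic energy, 27.0 kcal/mol in free energy: a correction of +10.6 kcal/mol. The entropy term alone comes to +13.2 kcal/mol: at the saddle point two molecules move as one unit, and free motion has turned into vibration. Over 76 counted reactions of the class: a median of +10.6 kcal/mol, +10.0 kcal/mol to +12.3 kcal/mol for four in five; here it lies inside that range. Among these reactions a correction of +10.6 kcal/mol brought the electronic barrier to the one in free energy, within a margin of 1.7 kcal/mol, in at least four cases in five. 16.4 kcal/mol plus 10.6 kcal/mol makes 27.0 kcal/mol; computed: 27.0 kcal/mol; the gap, 0.0 kcal/mol, lies inside the margin. This step's electronic barrier is better taken from ωB97M-V/def2-TZVP, which on the same geometries gives 26.9 kcal/mol.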